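Notes to self on what "the barrier" means for this cycloaddition. Start from the drawings. The dipole `C/[N+:1]([CH2-:4])=[CH:8]\C#N` has a methyl group on N1, a bare methylene end at C4, and a cyano group on C8. The alkene `N#CC[CH:5]=[CH2:9]` has C9 as its unsubstituted end, while C5 carries a methylene group that bears a cyano group, so that cyano group is one carbon away from the double bond. In the product `C[N:1]1[CH2:4][C@@H:5](CC#N)[CH2:9][C@H:8]1C#N` the bonds C8-C9 and C4-C5 are new bonds, and a five-membered ring with one nitrogen results. The transition state has the endo shape.

What would one say from the structures alone? The forecaster reasoned that a dipole of this kind is high in energy and should react over a moderate barrier. It reasoned that the cyano group on C8 would stabilise the dipole and push the barrier up. The forecaster thought the alkene would behave as unactivated, since its cyano group is not conjugated. It also expected that joining C4 to the substituted carbon C5 would cost something extra. For the reaction energy, the forecaster expected a strong release from trading a pi bond and a charge-separated dipole for two sigma bonds, and it thought that lost conjugation would temper this.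

Convention before any energy: what follows is electronic energy at ωB97M-V/def2-TZVP on geometries from B3LYP-D3(BJ)/def2-SVP in the gas phase wherever nothing else is named, with each barrier counted from the separated molecules. The saddle point then comes with a barrier of 0.9 kcal/mol in electronic energy above the separated molecules at ωB97M-V/def2-TZVP//B3LYP-D3(BJ)/def2-SVP in the gas phase. On that number, the blind forecast of 16.0 kcal/mol for the barrier in electronic energy above the separated molecules at ωB97M-V/def2-TZVP//B3LYP-D3(BJ)/def2-SVP in the gas phase was 15.1 kcal/mol too high. The product side lies at a reaction energy in electronic energy between the separate, relaxed molecules of the two sides at ωB97M-V/def2-TZVP//B3LYP-D3(BJ)/def2-SVP in the gas phase that comes to -66.0 kcal/mol. The blind forecast of -38.0 kcal/mol for the reaction energy in electronic energy between the separate, relaxed molecules of the two sides at ωB97M-V/def2-TZVP//B3LYP-D3(BJ)/def2-SVP in the gas phase was 28.0 kcal/mol too high.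

Now the kind of energy, same saddle point throughout. With vibrations at their lowest level included, I get a barrier of 2.8 kcal/mol in electronic energy with zero-point energy above the separated molecules at ωB97M-V/def2-TZVP//B3LYP-D3(BJ)/def2-SVP in the gas phase. The thermal step gives a barrier of 2.0 kcal/mol in enthalpy above the separated molecules at ωB97M-V/def2-TZVP//B3LYP-D3(BJ)/def2-SVP in the gas phase. The free energy of activation is the free energy of the transition state minus that of the chosen starting point, at a stated temperature and standard state. For this pair it reads as a barrier of 15.6 kcal/mol in free energy (harmonic, 1 atm) above the separated molecules at ωB97M-V/def2-TZVP//B3LYP-D3(BJ)/def2-SVP in the gas phase. Treating the low modes differently yields a barrier of 16.3 kcal/mol in free energy (low modes after Grimme, 1 atm) above the separated molecules at ωB97M-V/def2-TZVP//B3LYP-D3(BJ)/def2-SVP in the gas phase. Changing the standard state of the harmonic value gives a barrier of 13.8 kcal/mol in free energy (harmonic, 1 M) above the separated molecules at ωB97M-V/def2-TZVP//B3LYP-D3(BJ)/def2-SVP in the gas phase.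

Then the starting point of the count. The two partners form a complex ahead of the saddle point, and counting from there the calculation has a barrier of 7.1 kcal/mol in electronic energy above the complex of the two partners at ωB97M-V/def2-TZVP//B3LYP-D3(BJ)/def2-SVP in the gas phase. The matching free-energy entry is a barrier of 10.3 kcal/mol in free energy (harmonic, 1 M) above the complex of the two partners at ωB97M-V/def2-TZVP//B3LYP-D3(BJ)/def2-SVP in the gas phase.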